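Which bonds have to be made and broken in `COC(=O)c1ccc([CH2:5][CH2:2][S@:4](C)=[O:7])cc1>>COC(=O)c1ccc([CH:5]=[CH2:2])cc1.C[S:4][OH:7]`? H5-O7 forms; H5-C5 and C2-S4 break.

The step drawn here, read from left to right, is a sulfoxide syn elimination.

What is the molecule on the left? `COC(=O)c1ccc([CH2:5][CH2:2][S@:4](C)=[O:7])cc1` is a benzene ring with substituents on two opposite ring carbons: a methyl ester group on one, and on the other a two-carbon chain that ends in a sulfoxide. The chain begins at C5, a methylene carbon joined to the ring. C5 carries H5 and a second hydrogen. Next along the chain stands C2, a methylene carbon joined to C5 and to S4. S4 is a stereogenic sulfur atom: it bears C2, a methyl group and O7, and it is drawn with a double bond to O7.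

Where does H5 end up? H5 passes from C5 to O7. On the product side, O7 holds the former H5 and is joined to S4 by a single bond as drawn.

What are the two molecules on the right? `[CH2:2]=[CH:5]c1ccc(C(=O)OC)cc1` has the ring with its methyl ester group and, in the place of the chain, a vinyl group. C5 is the alkene carbon joined to the ring and bears one hydrogen; C2 is the methylene end and bears two. C5-C2 rises to a double bond. `C[S:4][OH:7]` is methanesulfenic acid: S4 bears the methyl group and O7. S4 has two neighbours here and is drawn with no stereocentre.

All energies are electronic energies in the gas phase; reaction energies are differences between the separate, relaxed molecules of the two sides; both levels are run on one set of geometries, from B3LYP-D3(BJ)/def2-SVP.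

At B3LYP-D3(BJ)/def2-SVP this step's reaction energy is 10.8 kcal/mol; at ωB97M-V/def2-TZVP it is 18.3 kcal/mol; the shift is +7.5 kcal/mol.

For this class (87 counted steps), the same change of level shifts the reaction energy by +6.2 kcal/mol in the median, by +4.6 kcal/mol to +7.3 kcal/mol in eight of ten; this step is among those counted and lies over that span.

Given a further step of the class, add 6.2 kcal/mol to its reaction energy at B3LYP-D3(BJ)/def2-SVP to estimate the one at ωB97M-V/def2-TZVP, give or take 1.6 kcal/mol, that span's farthest reach from its median; such a margin covers the move from one level to the other and says nothing of the error left at the second.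

Applied to this step, the rule turns 10.8 kcal/mol into 17.0 kcal/mol (plus 6.2 kcal/mol), against 18.3 kcal/mol at ωB97M-V/def2-TZVP, a gap of 1.3 kcal/mol, inside the margin; a step beyond the span's end nearer the median can still lie inside the margin, which is the span's longer side.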